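Which bonds change between which atoms in this step, and how high is its barrier? Around the reacting atoms of `Cl[C:1]#[N+:8][N-:5]c1ccccc1.C[C:9]#[C:2]C=O>>C[c:9]1[n:5](-c2ccccc2)[n:8][c:1](Cl)[c:2]1C=O` sit four groups: a chlorine atom on C1, a phenyl ring on N5, a methyl group on C9 and a formyl group on C2. As drawn, from left to right, this step is a 1,3-dipolar cycloaddition of a nitrile imine to an alkyne.

The nitrile imine `Cl[C:1]#[N+:8][N-:5]c1ccccc1` offers a chain of three reacting atoms, C1, N8 and N5. C1 is joined to N8 by a triple bond, and N8 is joined to N5 by a single bond. N8 carries a formal positive charge and N5 a formal negative charge. The alkyne `C[C:9]#[C:2]C=O` offers two reacting atoms, C9 and C2, joined by a triple bond. The formyl carbon is attached directly to C2, and the methyl carbon is attached directly to C9.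

Two bonds form in this step, C1-C2 and N5-C9. Each end of the three-atom chain thus takes one carbon of the alkyne: C1 meets the carbon bearing the formyl group, and N5 meets the carbon bearing the methyl group. At the saddle point, the reacting atoms C1, N8, N5, C9 and C2 form a ring of five atoms. As drawn, no bond breaks, and the chlorine, phenyl, methyl and formyl groups all stay on their atoms.

The product `C[c:9]1[c:2](C=O)[c:1](Cl)[n:8][n:5]1-c1ccccc1` is new by its five-membered ring, which holds two neighbouring nitrogens and carries no formal charge. In that ring, C1 bears the chlorine atom, C2 the formyl group, C9 the methyl group and N5 the phenyl ring, and N8 stands bare between C1 and N5.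

Geometries from B3LYP-D3(BJ)/def2-SVP; on them electronic energies in the gas phase, barriers from the complex of the two partners. The barriers here count from the complex to which the two molecules first bind: at B3LYP-D3(BJ)/def2-SVP it lies 6.8 kcal/mol below them, and from them the barrier would read -0.4 kcal/mol, a negative number. The depth of the complex is no sharp number here: in a double-zeta basis close partners borrow each other's basis functions, and that lowers both the complex and the transition state by a few kcal/mol against the separated molecules. This step's barrier is 6.4 kcal/mol at B3LYP-D3(BJ)/def2-SVP and 7.2 kcal/mol at B3LYP-D3(BJ)/def2-TZVP: it moves by +0.8 kcal/mol. Eight of ten of the 153 steps of its class computed alike show a move between 0.0 kcal/mol and +1.3 kcal/mol, with a median of +0.8 kcal/mol: this step lies inside that span. The barrier at B3LYP-D3(BJ)/def2-SVP with the class's median added came within 0.8 kcal/mol of the barrier at B3LYP-D3(BJ)/def2-TZVP in eight of ten or more of these steps: allow for as much on a next step of the class. For this step the sum is 7.2 kcal/mol and the barrier at B3LYP-D3(BJ)/def2-TZVP 7.2 kcal/mol: 0.0 kcal/mol apart, within the allowance; without the median added the miss is 0.8 kcal/mol; this step is one of the 153 steps counted.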